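`F/[CH:1]=[CH:8]/CCC/[CH:2]=[CH:4]/[CH:7]=[CH:9]/Cl`

Two bonds have to be made in this step, C2-C8 and C9-C1, and the drawing shows none that breaks outright: `F/[CH:1]=[CH:8]/CCC/[CH:2]=[CH:4]/[CH:7]=[CH:9]/Cl>>F[C@@H:1]1[C@H:8]2CCC[C@H:2]2[CH:4]=[CH:7][C@H:9]1Cl`. As drawn, from left to right, this step is an intramolecular Diels-Alder reaction. The reactant is an open chain with three carbon-carbon double bonds, C8-C1, C2-C4 and C7-C9, and the single bond C4-C7 stands between C2-C4 and C7-C9. Four carbons, C2, C4, C7 and C9, make up the diene; C8 and C1 make up the alkene that meets it. Three methylene groups tie C8 to C2 along the chain. C1 carries the fluorine and C9 the chlorine. In the new skeleton C2 is bonded to C8 and C9 to C1. C8-C1 drops to a single bond. C2-C4 drops to a single bond. C7-C9 drops to a single bond. C4-C7 rises to a double bond, the one double bond left in the product. The product as drawn holds a five-membered ring fused to a six-membered ring, with four stereocentres.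

The structures leave three matters open: the place of the transition state on the path, its height, and the energy of the step as a whole. Two conventions apply to everything that comes next. The setting, unless another is named: electronic energy, B3LYP-D3(BJ)/def2-SVP, the gas phase, with a barrier measured from the minimum at the reactant end of the path. Along the path, the bond orders are of Wiberg's kind, in the IAO basis.

The atoms to watch are C2 and C8, and C9 and C1. 26% of the way along the stretch of the path in which the bonds change, the electronic energy at B3LYP-D3(BJ)/def2-SVP in the gas phase lies 18.8 kcal/mol above the minimum at the reactant end of the path; C2-C8 measures 2.41 Å (bond order 0.16), C9-C1 measures 2.40 Å (0.16).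

Where does the transition state lie? The transition state comes at 44% of the stretch of the path in which the bonds change. What do C2-C8 and C9-C1 measure at that point? 44% of the way along the stretch of the path in which the bonds change, the electronic energy at B3LYP-D3(BJ)/def2-SVP in the gas phase lies 22.5 kcal/mol above the minimum at the reactant end of the path; C2-C8 measures 2.25 Å (bond order 0.35), C9-C1 measures 2.21 Å (0.36). How far have the two forming bonds come there? Early or late is judged here by the bond orders: on average the two forming bonds have come 36% of their way at the transition state (early under 40%, late over 60%), which makes it early; the place on the way, in per cent of the stretch, is a second measure. How high is the saddle point? The step has a barrier that comes to 22.5 kcal/mol above the minimum at the reactant end of the path, in electronic energy at B3LYP-D3(BJ)/def2-SVP in the gas phase. Beside it stands a barrier that comes to 27.1 kcal/mol above the minimum at the reactant end of the path, in electronic energy at ωB97M-V/def2-TZVP//B3LYP-D3(BJ)/def2-SVP in the gas phase. At the saddle point the ring fusion is cis.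

Where do the two forming bonds reach the midpoint of their change? C2-C8 reaches half of its change at 52% of the stretch of the path in which the bonds change, and C9-C1 reaches half of its change at 52% of that stretch. Along the path the bonds change in one stage.

The bonds to read next are again C2-C8 and C9-C1. 75% of the way along the stretch of the path in which the bonds change, the electronic energy at B3LYP-D3(BJ)/def2-SVP in the gas phase lies 3.4 kcal/mol above the minimum at the reactant end of the path; C2-C8 measures 1.95 Å (bond order 0.78), C9-C1 measures 1.86 Å (0.80). From the point at 75% of that stretch the energy has 41.5 kcal/mol yet to fall to the minimum at the product end of the path. The step shows a -38.1 kcal/mol reaction energy between the minima at the two ends of the path, in electronic energy at B3LYP-D3(BJ)/def2-SVP in the gas phase.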